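Look first at the groups around the reacting atoms in `C[C:5]([O:7][CH2:6][CH3:1])=[O:2]>>[CH2:1]=[CH2:6].C[C:5](=[O:7])[OH:2]`. The step drawn here, read from left to right, is an ester pyrolysis (syn elimination of an acid from a carboxylic or carbonic ester). What do you have on the left? Ethyl acetate: C5 is the carbonyl carbon, and it carries a methyl group, the doubly bonded O2 and the singly bonded O7. O7 carries the ethyl group, with C6 as its methylene carbon and C1 as its methyl carbon, and H1 is one of the hydrogens on C1. And on the right? Two molecules: ethene, made of C1 and C6, and acetic acid, in which O2 holds the former H1. Which bond is new? H1-O2 forms. Which bonds are gone? H1-C1 breaks, and C6-O7 breaks. What of the bonds that remain? C1-C6 rises to a double bond, O7-C5 rises to a double bond, and C5-O2 drops to a single bond. At the transition state, the reacting atoms form a ring of six atoms. All energies are electronic energies in the gas phase; by reaction energy is meant the difference between the separate, relaxed molecules of the two sides; the two levels differ in how the energy is computed, not in the structures: the geometries are those of B3LYP-D3(BJ)/def2-SVP. The reaction energy of this step is 23.0 kcal/mol at B3LYP-D3(BJ)/def2-SVP, 18.1 kcal/mol at B3LYP-D3(BJ)/def2-TZVP: a shift of -4.9 kcal/mol. For this class (220 counted steps), the median shift is -5.3 kcal/mol, with eight of ten between -6.3 kcal/mol and -4.7 kcal/mol; this step is not among those counted; it lies inside that span. For a further step in this class, the reaction energy at B3LYP-D3(BJ)/def2-TZVP is estimated as the one at B3LYP-D3(BJ)/def2-SVP less 5.3 kcal/mol, usually to within 1.0 kcal/mol, as far as that span reaches from the median; the margin tells how well the one level can stand in for the other in this class, not how accurate either is. Applied to this step, the rule turns 23.0 kcal/mol into 17.7 kcal/mol (less 5.3 kcal/mol), where B3LYP-D3(BJ)/def2-TZVP gives 18.1 kcal/mol; the difference, 0.4 kcal/mol, is inside the margin.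

How often such an estimate holds was counted on some computed cases of the class; for further cases it may hold less often.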